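On seeing the structures, the forecaster thought at once of the sulfur atom in the five-membered ring, with its two carbon neighbours that are so different. The step as drawn is `O=[S:6]1(=O)[CH2:1][CH:8]=[C:2](F)[C@H:4]1c1ccccc1>>O=[S:6]=O.F/[C:2]([CH:8]=[CH2:1])=[CH:4]/c1ccccc1`. Reading the left side as a bench chemist reads a drawing, the ring is made of S6, C1, C8, C2 and C4. S6 carries its two oxygens and is bonded to C1 and C4. C1 is a plain methylene end, C4 carries the phenyl group and a hydrogen, and C2 carries the fluorine and is double-bonded to C8. On the right stand sulfur dioxide and an open chain of four carbons, C1, C8, C2 and C4. The fluorine stays on C2 and the phenyl group stays on C4 on both sides of the arrow. C1-S6 and C4-S6 break, C1-C8 and C2-C4 rise to double bonds, and C8-C2 drops to a single bond.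

The step drawn here, read from left to right, is a cheletropic loss of sulfur dioxide from a 3-sulfolene to a diene.

The forecaster reasoned that the two breaking bonds were not equivalent. The phenyl group on C4 should spread out any radical or ionic character that develops there as C4-S6 stretches. The methylene end at C1 should get no such help, so C1-S6 should stay the shorter of the two at the transition state. The forecaster argued that conjugation of the phenyl group with the emerging diene should ease the barrier compared with an unsubstituted ring. It reasoned that two bonds to sulfur must still go, and that this should keep a real barrier in place. The forecaster judged the step to be moderately uphill in energy, so the transition state should be neither very early nor very late. To the forecaster that pointed to a central transition state, with both carbon-sulfur bonds stretched and the diene still short of planar.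

Now to the climb itself, which needs a yardstick. Unless something else is named, an energy here is an electronic energy at ωB97M-V/def2-TZVP on geometries from B3LYP-D3(BJ)/def2-SVP in the gas phase, and a barrier is counted from the reactant at its lowest located minimum. For this loss of sulfur dioxide the calculation gives a 33.6 kcal/mol barrier in electronic energy above the reactant at its lowest located minimum at ωB97M-V/def2-TZVP//B3LYP-D3(BJ)/def2-SVP in the gas phase. The blind forecast of 30.0 kcal/mol for the barrier in electronic energy above the reactant at its lowest located minimum at ωB97M-V/def2-TZVP//B3LYP-D3(BJ)/def2-SVP in the gas phase was 3.6 kcal/mol too low. Between the two sides of the arrow, the computed energies show a reaction energy of 13.2 kcal/mol in electronic energy between the separate, relaxed molecules of the two sides at ωB97M-V/def2-TZVP//B3LYP-D3(BJ)/def2-SVP in the gas phase. The path has a single stage.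

Next come the two bonds that break, taken one at a time. The methylene side of the ring starts from a C1-S6 distance of 1.84 Å at the reactant end of the path, and the saddle point has a C1-S6 distance of 2.26 Å at the transition state. The forecast of 2.30 Å for C1-S6 was 0.04 Å too long, which counts as a hit. The phenyl side starts from a C4-S6 distance of 1.89 Å at the reactant end of the path, and the optimised saddle point has a C4-S6 distance of 2.43 Å at the transition state. The forecast of 2.55 Å for C4-S6 was 0.12 Å too long, which counts as a hit.

Distances alone give only part of what a chemist wants from this structure, so the bonding comes next. Charges are IAO charges and bond orders are Wiberg bond orders in the IAO basis, at B3LYP-D3(BJ)/def2-SVP. The sulfur atom starts with 1.89 e on S6 at the reactant end of the path, and the saddle point has 1.50 e on S6 at the transition state. The pair of bonds to sulfur shows C1-S6 with a bond order of 0.38 and C4-S6 with a bond order of 0.28. The carbon chain shows C1-C8 with a bond order of 1.35, C2-C4 with a bond order of 1.29 and C8-C2 with a bond order of 1.47. C1-S6 has covered 50% of the way to its product bond order, and C4-S6 has covered 63% of the way to its product bond order. On average the two breaking bonds stand at 56% of their change in bond order, and the step has a synchronicity of 0.89 at the transition state. On where the saddle point sits between the two ends of the path, the blind forecast that the transition state would be central holds: the transition state is central.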